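`CC[C:1](C)=[N+:9]=[N-:3].CC(C)[C:7]#[C:2]C`

Five atoms make up the ring in which the bonds of this step change: C1, N9 and N3 on one partner, C7 and C2 on the other. The reaction as drawn is `CC[C:1](C)=[N+:9]=[N-:3].CC(C)[C:7]#[C:2]C>>CC[C@@:1]1(C)[N:9]=[N:3][C:7](C(C)C)=[C:2]1C`. As drawn, from left to right, this step is a 1,3-dipolar cycloaddition of a diazo compound to an alkyne.

On the left, `CC[C:1](C)=[N+:9]=[N-:3]` holds three of these atoms in a chain. C1 bears a methyl and an ethyl group and is joined by a double bond to N9, which carries the positive formal charge. N9 is in turn joined by a double bond to the terminal N3, which carries the negative one. In `C[C:2]#[C:7]C(C)C` a triple bond links C7, the carbon with the isopropyl group, to C2, the carbon with the methyl group.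

On the right, `CC[C@@:1]1(C)[N:9]=[N:3][C:7](C(C)C)=[C:2]1C` is a five-membered ring, and no atom in it is drawn with a formal charge. C1 has four neighbours: N9, C2 and its methyl and ethyl groups. N9 and N3 are joined by a double bond, as are C7 and C2. Two bonds form, C1-C2 and N3-C7, and they close the ring. As drawn, N3 ends up joined to the carbon with the isopropyl group, and C1 to the carbon with the methyl group. N9 gains no new neighbour. C1-N9 drops to a single bond, and C2-C7 drops to a double bond.

In what comes next, unless something else is named, barriers are counted from the complex of the two partners and given in electronic energy, in the gas phase, at B3LYP-D3(BJ)/def2-SVP. Likewise, the charges are IAO charges and the bond orders are of Wiberg's kind, in the IAO basis.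

The two distances to watch are C1-C2 and N3-C7. 2% of the way along the stretch of the path in which the bonds change, the electronic energy at B3LYP-D3(BJ)/def2-SVP in the gas phase lies 11.0 kcal/mol above the complex of the two partners; C1-C2 measures 2.68 Å (bond order 0.06), N3-C7 measures 2.60 Å (0.06).

How high is the barrier on the way to C1-C2 and N3-C7? The calculation gives a barrier of 17.4 kcal/mol in electronic energy above the complex of the two partners at B3LYP-D3(BJ)/def2-SVP in the gas phase. Beside it stands a barrier of 18.9 kcal/mol in electronic energy above the complex of the two partners at ωB97M-V/def2-TZVP//B3LYP-D3(BJ)/def2-SVP in the gas phase.

Where does the transition state lie on the path that makes C1-C2 and N3-C7? 32% of the stretch of the path in which the bonds change lies before the transition state. How far have C1-C2 and N3-C7 changed at that transition state? At the transition state the two forming bonds stand, on average, at 25% of their change in bond order; under 40% counts as early and over 60% as late, so it is early; the per cent of the stretch measures something else, the place on the way. The path runs in one stage.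

Past the transition state, the atoms to look at are once more C1 and C2, and N3 and C7. 49% of the way along the stretch of the path in which the bonds change, the electronic energy at B3LYP-D3(BJ)/def2-SVP in the gas phase lies 12.5 kcal/mol above the complex of the two partners; C1-C2 measures 2.11 Å (bond order 0.52), N3-C7 measures 2.11 Å (0.47). From the point at 49% of that stretch the energy has 61.3 kcal/mol yet to fall to the minimum at the product end of the path. The computed path ends with a reaction energy of -48.8 kcal/mol in electronic energy between the minima at the two ends of the path at B3LYP-D3(BJ)/def2-SVP in the gas phase.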